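Which bonds have to be made and broken in `[H]/[N:2]=[CH:9]/[C:8](C)=[C:1]=[NH:6].O=[CH:5]O>>[H]/[N:6]=[C:1]([C:5](=O)O)/[C:8](C)=[CH:9]\[NH2:2]`, and how high is the barrier of this step?

C5-C1 and N2-H5 have to be made, and C5-H5 has to be broken. A class here gathers steps in which the same bonds change; in this step a carbon-carbon bond forms, a hydrogen-nitrogen bond forms, a carbon-hydrogen bond breaks, a carbon-carbon single bond becomes a double bond, a carbon-carbon double bond becomes a single bond and a carbon-nitrogen double bond becomes a single bond; its fellow members are steps that start from two molecules, from a public data set, recomputed here. For the class it counts which bonds change and which of them share an atom, nothing else in the molecules; no member has more than 9 non-hydrogen atoms.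

The first reactant, `[H]/[N:2]=[CH:9]/[C:8](C)=[C:1]=[NH:6]`, is an open chain running N2, C9, C8, C1, N6. N2 bears one hydrogen and is doubly bonded to C9. C9 bears one hydrogen and is singly bonded to C8. C8 carries a methyl group and is doubly bonded to C1. C1 bears no hydrogen and is also doubly bonded to N6, which bears one hydrogen. The second reactant is formic acid, `O=[CH:5]O`, in which C5 carries a doubly bonded oxygen, a hydroxyl group and H5. H5 passes from C5 to N2, and C5 attaches to C1. N2-C9 drops to a single bond, C8-C9 rises to a double bond, and C1-C8 drops to a single bond. At the saddle point C5, C1, C8, C9, N2 and H5 form a ring of six atoms, and N6 lies outside it. In the product, `[H]/[N:6]=[C:1]([C:5](=O)O)/[C:8](C)=[CH:9]\[NH2:2]`, C1 bears the carboxylic acid group of C5, and N2 is an amino group on C9 with two hydrogens.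

Barriers from the separated molecules, in electronic energy, in the gas phase, on geometries optimised at B3LYP-D3(BJ)/def2-SVP. -0.4 kcal/mol: by so much this step's barrier moves from M06-2X/def2-TZVP, 31.5 kcal/mol, to ωB97M-V/def2-TZVP, 31.1 kcal/mol. Over 51 steps of the class, computed alike, that change has a median of +0.7 kcal/mol; its middle eight tenths run from -0.1 kcal/mol to +1.1 kcal/mol: this step lies under the lower end of that span. A median move of +0.7 kcal/mol is less than the scatter around it: the allowance counts for more than the median; for a next step of this class computed alike, add the class's median to its barrier at M06-2X/def2-TZVP and allow 0.8 kcal/mol either way for the barrier at ωB97M-V/def2-TZVP: eight of ten or more of the counted steps lay inside. This step's own barriers, 31.5 kcal/mol at M06-2X/def2-TZVP and 31.1 kcal/mol at ωB97M-V/def2-TZVP, differ by 0.4 kcal/mol; the sum with the median, 32.2 kcal/mol, is 1.1 kcal/mol off, outside the allowance; on this step the median added makes the miss larger, not smaller. This step is itself among the 51 steps counted.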